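`C=CC[N+:6](=[CH2:8])[O-:4].CC(=O)[C:5](C)=[CH2:1]`

Start with five atoms: at the saddle point of this step, the reacting atoms C8, N6, O4, C1 and C5 form a ring of five. Keep your eyes on that ring. Where do its atoms come from? Here is the step as drawn: `C=CC[N+:6](=[CH2:8])[O-:4].CC(=O)[C:5](C)=[CH2:1]>>C=CC[N:6]1[CH2:8][C@@:5](C)(C(C)=O)[CH2:1][O:4]1`.

Take the left side apart. In `C=CC[N+:6](=[CH2:8])[O-:4]` you see N6 with a formal positive charge, double-bonded to C8 and single-bonded to O4, which carries the formal negative charge; an allyl group stands on N6. In `[CH2:1]=[C:5](C)C(C)=O` the double bond runs from C1, a methylene end, to C5, and C5 bears a methyl group and an acetyl group. Now look at the right side, `C=CC[N:6]1[CH2:8][C@@:5](C)(C(C)=O)[CH2:1][O:4]1`. What must change? C8-C5 forms and O4-C1 forms, C8-N6 drops to a single bond, and C5-C1 drops to a single bond. The formal charges on N6 and O4 are gone. As drawn, from left to right, this step is a 1,3-dipolar cycloaddition of a nitrone to an alkene.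

The saddle point and the minima on both sides were optimised at B3LYP-D3(BJ)/def2-SVP. The saddle point has the endo shape, with acetyl as the reference group, and it is s-cis at the carbonyl group on C5. Two questions are open. How high does this saddle point stand? And how far does that number differ from level to level?

The level is B3LYP-D3(BJ)/def2-SVP in the gas phase, the energies are given in electronic energy and a barrier is counted from the separated molecules, unless something else is named. For this saddle point the calculation gives a 1.4 kcal/mol barrier above the separated molecules, in electronic energy at B3LYP-D3(BJ)/def2-SVP in the gas phase. And the two ends of the step? Between them you find a reaction energy of -27.4 kcal/mol between the separate, relaxed molecules of the two sides, in electronic energy at B3LYP-D3(BJ)/def2-SVP in the gas phase. Now start from the complex of the two partners: there you have a 10.6 kcal/mol barrier above the complex of the two partners, in electronic energy at B3LYP-D3(BJ)/def2-SVP in the gas phase. Counted from the complex of the two partners the barrier in electronic energy at B3LYP-D3(BJ)/def2-SVP in the gas phase is 9.2 kcal/mol higher than counted from the separated molecules. The depth of the complex is no sharp number here: in a double-zeta basis close partners borrow each other's basis functions, and that lowers both the complex and the transition state by a few kcal/mol against the separated molecules.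

Now leave the structures alone and change only the energy calculation: each further level is a single point on those optimised structures. Take the first of them. What does it make of the saddle point? Its answer is a 7.1 kcal/mol barrier above the separated molecules, in electronic energy at ωB97M-V/def2-TZVP//B3LYP-D3(BJ)/def2-SVP in the gas phase. For the ends of the step you get a reaction energy of -31.5 kcal/mol between the separate, relaxed molecules of the two sides, in electronic energy at ωB97M-V/def2-TZVP//B3LYP-D3(BJ)/def2-SVP in the gas phase. Going from B3LYP-D3(BJ)/def2-SVP to ωB97M-V/def2-TZVP//B3LYP-D3(BJ)/def2-SVP, in electronic energy in the gas phase, raises the barrier, counted from the separated molecules, by 5.7 kcal/mol.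

On to the second single-point level, with its own functional and its own basis set. Here the saddle point comes out with a 7.2 kcal/mol barrier above the separated molecules, in electronic energy at ωB97X-D/6-311+G(d,p)//B3LYP-D3(BJ)/def2-SVP in the gas phase. For the ends of the step you now have a reaction energy of -30.0 kcal/mol between the separate, relaxed molecules of the two sides, in electronic energy at ωB97X-D/6-311+G(d,p)//B3LYP-D3(BJ)/def2-SVP in the gas phase. Going from B3LYP-D3(BJ)/def2-SVP to ωB97X-D/6-311+G(d,p)//B3LYP-D3(BJ)/def2-SVP, in electronic energy in the gas phase, raises the barrier, counted from the separated molecules, by 5.8 kcal/mol.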